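`CC(=O)[CH:3]=[N+:7]=[N-:6].C/[CH:1]=[CH:9]/CO`

Two bonds have to be made, C3-C9 and N6-C1, and nothing in the drawn structures has to be broken outright. The diazo ketone `CC(=O)[CH:3]=[N+:7]=[N-:6]` offers its carbon C3 and its terminal nitrogen N6, which are linked through N7. The allylic alcohol `C/[CH:1]=[CH:9]/CO` offers the two carbons of its double bond: C1 carries the methyl group and C9 carries the hydroxymethyl group. C3 is joined to C9 and N6 to C1, so a ring closes, and the product `CC(=O)[C@@H:3]1[N:7]=[N:6][C@H:1](C)[C@H:9]1CO` is a five-membered ring. Within it C3-N7 drops to a single bond, and C9-C1 drops to a single bond as well. At the saddle point the reacting atoms form a ring of five atoms, with the ketone's carbonyl group s-trans to the C3-N7 bond.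

The saddle point and the minima on both sides were optimised at B3LYP-D3(BJ)/def2-SVP in the gas phase; every other level is a single point on those geometries. How high is the barrier at the geometry's own level? What do the other levels give for it, and what for the reaction energy? As a convention, energies are given in electronic energy at B3LYP-D3(BJ)/def2-SVP in the gas phase, unless something else is named, and a barrier is counted from the separated molecules.

According to the calculation, on the geometries optimised at B3LYP-D3(BJ)/def2-SVP, the saddle point's and those of the minima on both sides, the barrier in electronic energy above the separated molecules in the gas phase comes to 11.3 kcal/mol at B3LYP-D3(BJ)/def2-SVP, 19.1 kcal/mol at B3LYP/6-31G(d) and 10.8 kcal/mol at PBE0-D3(BJ)/def2-SVP.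

The reaction energies come next. The geometry's own level gives a -30.9 kcal/mol reaction energy in electronic energy between the separate, relaxed molecules of the two sides at B3LYP-D3(BJ)/def2-SVP in the gas phase. The single points with the other basis set yield a -25.9 kcal/mol reaction energy in electronic energy between the separate, relaxed molecules of the two sides at B3LYP/6-31G(d)//B3LYP-D3(BJ)/def2-SVP in the gas phase. The third level returns a -38.9 kcal/mol reaction energy in electronic energy between the separate, relaxed molecules of the two sides at PBE0-D3(BJ)/def2-SVP//B3LYP-D3(BJ)/def2-SVP in the gas phase.

The shifts of the barrier against the geometry's own level are taken in the same order of levels. In electronic energy in the gas phase, the change from B3LYP-D3(BJ)/def2-SVP to B3LYP/6-31G(d)//B3LYP-D3(BJ)/def2-SVP raises the barrier, counted from the separated molecules, by 7.8 kcal/mol. In electronic energy in the gas phase, the change from B3LYP-D3(BJ)/def2-SVP to PBE0-D3(BJ)/def2-SVP//B3LYP-D3(BJ)/def2-SVP moves the barrier, counted from the separated molecules, by 0.5 kcal/mol, which counts as about the same.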